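`O=C(C(F)(F)F)[C@:5]1(C(F)(F)F)[CH2:7][C:6](=O)[O:3]1`

Two ring bonds have to break on either route: C7-C6 and C5-O3 on the loss of carbon dioxide, C7-C5 and O3-C6 on the loss of a ketene. The starting structure for both is `O=[C:6]1[CH2:7][C@:5](C(=O)C(F)(F)F)(C(F)(F)F)[O:3]1`: a four-membered ring, with a trifluoromethyl group and a trifluoroacetyl group on the same ring carbon. Going round the ring from that carbon: C5, then the methylene carbon C7, then the carbonyl carbon C6, then the ring oxygen O3, and back to C5.

Route one, the loss of carbon dioxide: `O=C(C(F)(F)F)[C@:5]1(C(F)(F)F)[CH2:7][C:6](=O)[O:3]1>>O=[C:6]=[O:3].O=C(C(F)(F)F)[C:5](C(F)(F)F)=[CH2:7]`. Here C7-C5 rises to a double bond and O3-C6 rises to a double bond. C6 leaves with both of its oxygens as `O=C=O`, and C5 and C7 stay joined in `C=C(C(=O)C(F)(F)F)C(F)(F)F`.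

Route two, the loss of a ketene: `O=C(C(F)(F)F)[C@:5]1(C(F)(F)F)[CH2:7][C:6](=O)[O:3]1>>O=[C:6]=[CH2:7].O=C(C(F)(F)F)[C:5](C(F)(F)F)=[O:3]`. Here C7-C6 rises to a double bond and C5-O3 rises to a double bond. C6 keeps C7 and its carbonyl oxygen in `C=C=O`, and O3 stays on C5 in `O=C(C(=O)C(F)(F)F)C(F)(F)F`. Note the symmetry of the fork: every ring bond that breaks on one route rises to a double bond on the other.

Bookkeeping: the charges are IAO charges and the bond orders are of Wiberg's kind, in the IAO basis, at B3LYP-D3(BJ)/def2-SVP.

Open questions. How far has each breaking bond come at its transition state? Within each pair, which bond is further on? How high is each barrier? And how do the charges on the four ring atoms differ between the two transition states?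

Take the loss of carbon dioxide path: C7-C6 has made 47% of its change in bond order at the transition state of the loss of carbon dioxide path, and C5-O3 has made 73% of its change in bond order. Which of this pair is further on? C5-O3 is further along than C7-C6 at the transition state of the loss of carbon dioxide path.

Now the loss of a ketene path, with the other pair of ring bonds: C7-C5 has made 43% of its change in bond order at the transition state of the loss of a ketene path, and O3-C6 has made 85% of its change in bond order. Again, which one is further on? At the transition state of the loss of a ketene path, O3-C6 is further along than C7-C5.

Where do the two saddle points stand along their paths? The transition state is late in both paths.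

On to the energies. Unless something else is named, an energy here is an electronic energy at ωB97M-V/def2-TZVP on geometries from B3LYP-D3(BJ)/def2-SVP in the gas phase, and a barrier is counted from the reactant at its lowest located minimum. For the two saddle points, from the loss of a ketene path to the loss of carbon dioxide path the barrier in electronic energy above the reactant at its lowest located minimum at ωB97M-V/def2-TZVP//B3LYP-D3(BJ)/def2-SVP in the gas phase goes down by 4.0 kcal/mol, from 53.2 kcal/mol to 49.2 kcal/mol. On these numbers, the loss of carbon dioxide path is favoured over the loss of a ketene path, of the paths computed. A second pair of barriers to keep beside those: the barrier in electronic energy above the reactant at its lowest located minimum at B3LYP-D3(BJ)/def2-SVP in the gas phase on the loss of carbon dioxide path, 42.7 kcal/mol, is lower than that on the loss of a ketene path, 52.6 kcal/mol.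

What about the two product sides? The reaction energy in electronic energy between the separate, relaxed molecules of the two sides at ωB97M-V/def2-TZVP//B3LYP-D3(BJ)/def2-SVP in the gas phase on the loss of a ketene path, 37.3 kcal/mol, is higher than that on the loss of carbon dioxide path, -15.0 kcal/mol.

Then the charges at the two transition states, atom by atom. Take the methylene carbon: the charge on C7 at the transition state of the loss of a ketene path, -0.42 e, is more negative than that at the transition state of the loss of carbon dioxide path, -0.38 e. At the ring carbonyl carbon, the charge on C6 at the transition state of the loss of a ketene path, 0.58 e, is more negative than that at the transition state of the loss of carbon dioxide path, 0.61 e. At the ring oxygen, the charge on O3 at the transition state of the loss of carbon dioxide path, -0.47 e, is more positive than that at the transition state of the loss of a ketene path, -0.59 e.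

That leaves the ring carbon with the two fluorinated groups on it. Here, the charge on C5 at the transition state of the loss of a ketene path, 0.23 e, is more positive than that at the transition state of the loss of carbon dioxide path, 0.11 e.

Does the charge on C5 at the transition state go along with the barrier here?

In this pair the lower barrier in electronic energy above the reactant at its lowest located minimum at ωB97M-V/def2-TZVP//B3LYP-D3(BJ)/def2-SVP in the gas phase goes with the less positive charge on C5 at the transition state.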